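`[CH3:8][OH:3].Fc1cccc(C[CH:7]=[O:5])c1`

Draw the two reactions side by side and the reacting atoms are the same. Methanol, `[CH3:8][OH:3]`, carries H8 on C8 and H3 on O3, and the aldehyde offers C7 and O5. H8-C7 forms and H3-O5 forms, H8-C8 breaks and O3-H3 breaks, C8-O3 rises to a double bond and C7-O5 drops to a single bond. The methanol partner stays as it is. The change lies in the aldehyde: `[O:5]=[CH:7]Cc1cccc(F)c1` carries a 3-fluorophenyl group and `CC(C)OC[CH:7]=[O:5]` an isopropoxy group. Neither group sits on a reacting atom. Each hangs on the methylene carbon next to C7. In the isopropoxy aldehyde that methylene carbon holds an ether oxygen, and in the other aldehyde it holds a ring carbon, with the fluorine out at the meta position of the ring.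

The forecaster reasoned that the ether oxygen would pull electron density away from C7 through the sigma bonds and make that carbon a better acceptor of the incoming hydrogen. It also thought that this oxygen could offer a weak stabilizing contact near O5 and H3. The forecaster expected the aryl ring to be only mildly withdrawing at that position. It expected the isopropoxy member to have the lower barrier of the pair. The forecaster guessed a size for the gap between the two barriers as well.

Unless something else is named, an energy here is an electronic energy at ωB97M-V/def2-TZVP on geometries from B3LYP-D3(BJ)/def2-SVP in the gas phase, and a barrier is counted from the separated molecules. The blind forecast that the isopropoxy member would have the lower barrier holds: the barrier in electronic energy above the separated molecules at ωB97M-V/def2-TZVP//B3LYP-D3(BJ)/def2-SVP in the gas phase for the isopropoxy member, 28.4 kcal/mol, is lower than that for the 3-fluorophenyl member, 29.7 kcal/mol. On the size of the gap, the blind forecast of 2.0 kcal/mol for the gap by which the isopropoxy member would lie below the other, both barriers taken in electronic energy above the separated molecules at ωB97M-V/def2-TZVP//B3LYP-D3(BJ)/def2-SVP in the gas phase, came out 0.7 kcal/mol too large, which counts as a hit. Put as one figure, the barrier in electronic energy above the separated molecules at ωB97M-V/def2-TZVP//B3LYP-D3(BJ)/def2-SVP in the gas phase of the 3-fluorophenyl member lies 1.3 kcal/mol above that of the isopropoxy member.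

Now the transition state of each member, taken bond by bond. By bond order is meant the Wiberg bond order in the IAO basis, at B3LYP-D3(BJ)/def2-SVP. The changed group stands next to C7. The bond to ask about is H8-C7, then H3-O5 on the carbonyl oxygen, then the two bonds that break, H8-C8 and O3-H3. At the transition state of the 3-fluorophenyl member, H8-C7, H3-O5, H8-C8 and O3-H3 are about equally far along. At the transition state of the isopropoxy member, H8-C7, H3-O5, H8-C8 and O3-H3 are about equally far along. Laid side by side, the two members are about the same in the mean share of their change in bond order that the four forming and breaking bonds have made, the share of its change in bond order that H8-C7 has made, the share of its change in bond order that H3-O5 has made, the share of its change in bond order that H8-C8 has made, the share of its change in bond order that O3-H3 has made and the synchronicity, all at the transition state. Along the path, the transition state is central in both members.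

The step ends in `C=O` and the alcohols `OCCc1cccc(F)c1` and `CC(C)OCCO`. The reaction energy in electronic energy between the separate, relaxed molecules of the two sides at ωB97M-V/def2-TZVP//B3LYP-D3(BJ)/def2-SVP in the gas phase for the isopropoxy member, 0.9 kcal/mol, is lower than that for the 3-fluorophenyl member, 3.1 kcal/mol. One reading of the two barriers remains: the barrier in electronic energy above the separated molecules at B3LYP-D3(BJ)/def2-SVP in the gas phase for the 3-fluorophenyl member, 21.0 kcal/mol, is higher than that for the isopropoxy member, 19.5 kcal/mol.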